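`Fc1c(F)c(F)c([C:3]#[CH:9])c(F)c1F.C[S:7][OH:1]`

One change between the two structures: the group on C3 is pentafluorophenyl in one member and methoxy in the other, and everything else is identical. Pentafluorophenyl member as drawn: `Fc1c(F)c(F)c([C:3]#[CH:9])c(F)c1F.C[S:7][OH:1]>>C[S@:7]([C:3](c1c(F)c(F)c(F)c(F)c1F)=[CH2:9])=[O:1]`. Methoxy member as drawn: `CO[C:3]#[CH:9].C[S:7][OH:1]>>CO[C:3](=[CH2:9])[S@@:7](C)=[O:1]`. Both start from a terminal alkyne and the same second molecule, `C[S:7][OH:1]`, where S7 carries a methyl and O1, and O1 carries H1.

Reading the labels: C9-H1 forms, C3-S7 forms, O1-H1 breaks. The drawn product has C3 holding S7, the varied group and a double bond to a methylene end at C9, while S7 ends as a sulfoxide sulfur. So the varied group sits directly on a reacting atom: C3 gains a bond to S7, and C9, where H1 arrives, is its neighbour.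

To check: how high is the barrier with each group? How far has each bond come at the transition state? What charge sits on C3, C9 and S7? Where does the step end?

The convention for energies: read every energy as electronic energy at ωB97M-V/def2-TZVP on geometries from B3LYP-D3(BJ)/def2-SVP in the gas phase unless the sentence names something else, and every barrier as measured from the separated molecules. In the calculation, going from the pentafluorophenyl member to the methoxy member lowers the barrier in electronic energy above the separated molecules at ωB97M-V/def2-TZVP//B3LYP-D3(BJ)/def2-SVP in the gas phase by 4.2 kcal/mol, from 12.6 kcal/mol to 8.4 kcal/mol.

Now the two transition states. Terms for these notes: by bond order is meant the Wiberg bond order in the IAO basis, by charge the IAO charge, at B3LYP-D3(BJ)/def2-SVP. The group stands on C3, and C3-S7 is the new bond there. How far have the forming and breaking bonds come, taken as a set? The two members are about the same in the mean share of their change in bond order that the three forming and breaking bonds have made, the charge on O1 and the charge on H1, all at the transition state. Then the hydrogen, passing from O1 to C9: O1-H1 and C9-H1 are about equally far along at the transition state of the pentafluorophenyl member, and O1-H1 and C9-H1 are about equally far along at the transition state of the methoxy member. How evenly do the bonds change? The calculation has a synchronicity of 0.99 at the transition state of the pentafluorophenyl member and a synchronicity of 0.94 at the transition state of the methoxy member.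

What charge does C3 carry, the atom holding the group? The charge on C3 at the transition state of the pentafluorophenyl member, -0.03 e, is more negative than that at the transition state of the methoxy member, 0.15 e. And its neighbour C9, which takes H1? The charge on C9 at the transition state of the pentafluorophenyl member, -0.31 e, is more positive than that at the transition state of the methoxy member, -0.42 e.

Where does each step end? In the calculation, the reaction energy in electronic energy between the separate, relaxed molecules of the two sides at ωB97M-V/def2-TZVP//B3LYP-D3(BJ)/def2-SVP in the gas phase for the pentafluorophenyl member, -31.2 kcal/mol, is higher than that for the methoxy member, -41.1 kcal/mol. Barriers once more, now from the geometry calculations: the barrier in electronic energy above the separated molecules at B3LYP-D3(BJ)/def2-SVP in the gas phase for the methoxy member, 2.8 kcal/mol, is lower than that for the pentafluorophenyl member, 5.7 kcal/mol.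

That leaves S7, the sulfur bonding to C3. What charge sits on it at each transition state? The charge on S7 at the transition state of the methoxy member, 0.57 e, is more negative than that at the transition state of the pentafluorophenyl member, 0.62 e. Does the barrier go along with the charge on S7 in this pair?

In this pair the lower barrier in electronic energy above the separated molecules at ωB97M-V/def2-TZVP//B3LYP-D3(BJ)/def2-SVP in the gas phase goes with the less positive charge on S7 at the transition state.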